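Bonds to make and break, read off `CC[N+:4](=[CH2:2])[O-:5].C[C:7]#[C:6]CC#N>>CC[N:4]1[CH2:2][C:7](C)=[C:6](CC#N)[O:5]1`: C2-C7 has to form between the methylene carbon of the nitrone and one alkyne carbon, O5-C6 has to form between the nitrone oxygen and the other alkyne carbon, and no bond is drawn as breaking outright. Now the partners, for my own reference. The first molecule is a nitrone. Its N4 carries the positive formal charge, is double-bonded to C2 and bears an ethyl group, and its O5 carries the negative formal charge. C2 has only hydrogens on it besides N4. The second molecule is an alkyne with a nitrile in its side chain. C7 bears a methyl group and C6 a cyanomethyl group, the cyano group standing one methylene away from C6. At the nitrone, C2-N4 drops to a single bond. At the alkyne, C7-C6 drops to a double bond. The new thing in the product is a ring of five atoms. N4 and O5 carry no formal charge there, and O5 now sits between N4 and C6.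

The numbers of 57 reactions of our own computing, each, as drawn, a 1,3-dipolar cycloaddition of a nitrone to an alkyne, stand together on a card (a summary in numbers, counted over reactions of one class) of this reaction's class; these reactions all pair a nitrone with a disubstituted alkyne. A barrier counts from the separated molecules; all energies are electronic, at ωB97M-V/def2-TZVP//B3LYP-D3(BJ)/def2-SVP in the gas phase. The barriers on the card centre on a median of 12.0 kcal/mol and, for eight of ten, stay between 6.5 kcal/mol and 14.5 kcal/mol. On its own members, one left out at a time, the card's estimate errs by 2.3 kcal/mol on the mean and stays within two kcal/mol for 61% of them. Estimated from the other members alone, this reaction's barrier is 11.9 kcal/mol. Calculated, this reaction's barrier is 12.7 kcal/mol. This barrier lies inside the span in which eight of ten of the card's barriers lie. At 0.8 kcal/mol too low, the estimate's miss is smaller than the card's mean error of 2.3 kcal/mol. At the saddle point, C2-C7 spans 2.07 Å to 2.28 Å over the card's middle eight tenths, is estimated at 2.20 Å and calculated at 2.18 Å; O5-C6 spans 2.02 Å to 2.32 Å over the card's middle eight tenths, is estimated at 2.12 Å and calculated at 2.09 Å.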